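`[H]/[N:3]=[C:8](/[C:4](C)=[C:9]=[O:7])[CH:2]=C`

Two bonds carry this step: C2-C9 forms and C8-C2 breaks. In the reactant `[H]/[N:3]=[C:8](/[C:4](C)=[C:9]=[O:7])[CH:2]=C` the vinyl carbon C2 is attached to the imine carbon C8, and C8 is joined through C4 to the ketene carbon C9. In the product `C=[CH:2][C:9](=[O:7])[C:4](C)=[C:8]=[NH:3]` the vinyl group is attached to C9. The whole change is `[H]/[N:3]=[C:8](/[C:4](C)=[C:9]=[O:7])[CH:2]=C>>C=[CH:2][C:9](=[O:7])[C:4](C)=[C:8]=[NH:3]`.

What happens to the bonds around the migrating group? As drawn, C8-C4 rises to a double bond while C4-C9 drops to a single bond. The ketene of the reactant is a ketone in the product, and the imine is a ketenimine.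

Which atoms close a ring at the saddle point? C2 is held between C8 and C9, and these two are linked through C4. Four of the six labelled atoms form that ring, and a bond that changes only in its computed order lies outside it.

How high is the barrier for moving a vinyl group across this ring, and how does its value depend on the level chosen? A convention is needed before any energy: the level is B3LYP-D3(BJ)/def2-SVP in the gas phase and the energies are given in electronic energy, unless something else is named; a barrier is counted from the minimum at the reactant end of the path.

What barrier does each level give for the migration of C2? As computed, keeping the structures of the saddle point and of the minima on both sides as B3LYP-D3(BJ)/def2-SVP gave them, the barrier in electronic energy above the minimum at the reactant end of the path in the gas phase is 45.7 kcal/mol at B3LYP-D3(BJ)/def2-SVP, 45.1 kcal/mol at B3LYP/def2-SVP, 51.6 kcal/mol at M06-2X/def2-TZVP and 51.0 kcal/mol at ωB97M-V/def2-TZVP.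

And the energy of the product against the reactant? At the geometry's own level the step has a reaction energy of 3.4 kcal/mol in electronic energy between the minima at the two ends of the path at B3LYP-D3(BJ)/def2-SVP in the gas phase. Leaving out the dispersion term gives a reaction energy of 3.0 kcal/mol in electronic energy between the minima at the two ends of the path at B3LYP/def2-SVP//B3LYP-D3(BJ)/def2-SVP in the gas phase. The single points then yield a reaction energy of 4.1 kcal/mol in electronic energy between the minima at the two ends of the path at M06-2X/def2-TZVP//B3LYP-D3(BJ)/def2-SVP in the gas phase and a reaction energy of 4.3 kcal/mol in electronic energy between the minima at the two ends of the path at ωB97M-V/def2-TZVP//B3LYP-D3(BJ)/def2-SVP in the gas phase.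

What does the dispersion term do to the barrier? Here, at B3LYP-D3(BJ)/def2-SVP, in electronic energy, the D3(BJ) dispersion term moves the barrier, counted from the minimum at the reactant end of the path, by 0.6 kcal/mol, which counts as about the same.

What are the shifts for the other two levels, against the level of the geometry? For the former of the two, in electronic energy in the gas phase, the change from B3LYP-D3(BJ)/def2-SVP to M06-2X/def2-TZVP//B3LYP-D3(BJ)/def2-SVP raises the barrier, counted from the minimum at the reactant end of the path, by 5.9 kcal/mol. For the other, in electronic energy in the gas phase, the change from B3LYP-D3(BJ)/def2-SVP to ωB97M-V/def2-TZVP//B3LYP-D3(BJ)/def2-SVP raises the barrier, counted from the minimum at the reactant end of the path, by 5.3 kcal/mol.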